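Let us put `C/[N:8]=[N+:9](\C)[N-:4]C(=O)OC` and `[CH:1]#[CH:2]` on the board and read what sits where. N4 bears the ester group and the formal negative charge. N9 bears a methyl group and the formal positive charge, and N8 bears the other methyl group. On the acetylene side, C1 and C2 hold one hydrogen each and nothing else. The bonds we must form are N8-C1 and N4-C2. N8-N9 drops to a single bond, and C1-C2 is a triple bond on the left of the arrow and a double bond in `COC(=O)N1C=CN(C)N1C`, whose ring has five atoms.

What should this cost us? The forecaster reasoned that a chain of three nitrogens would have weak internal pi bonding. It reasoned that distorting such a chain should cost little stabilisation. The forecaster thought the ester group on N4 would raise the barrier a little. The barrier should therefore sit on the low side for a cycloaddition. The forecaster expected a strongly negative reaction energy. It reasoned that two new sigma bonds to carbon and the neutralised charge separation should release a great deal of energy. It expected the two weak nitrogen-nitrogen single bonds and some lost ester conjugation to pay back part of that.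

Before we write any energy on the board, we fix our convention: the level is ωB97M-V/def2-TZVP//B3LYP-D3(BJ)/def2-SVP in the gas phase and the energies are given in electronic energy, unless something else is named; a barrier is counted from the separated molecules. For this saddle point we arrive at a barrier of 11.7 kcal/mol in electronic energy above the separated molecules at ωB97M-V/def2-TZVP//B3LYP-D3(BJ)/def2-SVP in the gas phase. The blind forecast of 13.0 kcal/mol for the barrier in electronic energy above the separated molecules at ωB97M-V/def2-TZVP//B3LYP-D3(BJ)/def2-SVP in the gas phase lies 1.3 kcal/mol over the calculated value and counts as a hit.

Now we turn to the two ends of the arrow. Our calculation comes to a reaction energy in electronic energy between the separate, relaxed molecules of the two sides at ωB97M-V/def2-TZVP//B3LYP-D3(BJ)/def2-SVP in the gas phase that comes to -62.9 kcal/mol. The blind forecast of -47.0 kcal/mol for the reaction energy in electronic energy between the separate, relaxed molecules of the two sides at ωB97M-V/def2-TZVP//B3LYP-D3(BJ)/def2-SVP in the gas phase lies 15.9 kcal/mol over the calculated value.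

Let us go back to the saddle point and ask what other levels make of the same structures. With the saddle point and the minima on both sides kept as optimised at B3LYP-D3(BJ)/def2-SVP, the barrier in electronic energy above the separated molecules in the gas phase comes to 6.7 kcal/mol at B3LYP-D3(BJ)/def2-SVP, 10.3 kcal/mol at M06-2X/6-311+G(d,p), 5.5 kcal/mol at PBE0-D3(BJ)/def2-SVP, 12.4 kcal/mol at ωB97X-D/6-311+G(d,p) and 11.7 kcal/mol at ωB97M-V/def2-TZVP. We can take the shifts one at a time. Going from B3LYP-D3(BJ)/def2-SVP to M06-2X/6-311+G(d,p)//B3LYP-D3(BJ)/def2-SVP, in electronic energy in the gas phase, raises the barrier, counted from the separated molecules, by 3.6 kcal/mol. On the next line of the board, going from B3LYP-D3(BJ)/def2-SVP to PBE0-D3(BJ)/def2-SVP//B3LYP-D3(BJ)/def2-SVP, in electronic energy in the gas phase, lowers the barrier, counted from the separated molecules, by 1.3 kcal/mol. And on the line beneath it, going from B3LYP-D3(BJ)/def2-SVP to ωB97X-D/6-311+G(d,p)//B3LYP-D3(BJ)/def2-SVP, in electronic energy in the gas phase, raises the barrier, counted from the separated molecules, by 5.7 kcal/mol.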